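Let us put the step up on the board, `[CH:2]#[N+:9][NH-:7].O=[N+]([O-])[C:4]1=[CH:1]CCCC1>>O=[N+]([O-])[C@:4]12CCCC[C@H:1]1[CH:2]=[N:9][NH:7]2`, and list its bonds: C2-C1 and N7-C4 form. Nothing drawn breaks outright. C1-C4 drops to a single bond, and C2-N9 is drawn triple on the left and double on the right.

As drawn, from left to right, this step is a 1,3-dipolar cycloaddition of a nitrile imine to an alkene.

Look at the left side. N9 carries the positive charge and N7 the negative one, and the ends C2 and N7 each hold one hydrogen. The other molecule is a six-membered carbocycle with a nitro group on C4 and one hydrogen on C1. On the right, C1, C2, N9, N7 and C4 close a new five-membered ring, which shares C1-C4 with the six-membered ring, and C4 still holds the nitro group.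

At the saddle point, the reacting atoms form a ring of five atoms. We have this saddle point and the minima on both sides as optimised at B3LYP-D3(BJ)/def2-SVP, and every other level is a single point on those geometries. Two questions are open for us. How high does this saddle point stand? And how much does that number depend on the level?

For the numbers on this board we take the setting, unless another is named: electronic energy, B3LYP-D3(BJ)/def2-SVP, the gas phase, with a barrier measured from the separated molecules. Two of the level names begin alike. We take B3LYP/6-31G(d) now. From B3LYP-D3(BJ)/def2-SVP to B3LYP/6-31G(d)//B3LYP-D3(BJ)/def2-SVP the barrier, counted from the separated molecules, rises by 6.9 kcal/mol; both barriers are in electronic energy in the gas phase. Now we turn to the remaining name on our list, ωB97M-V/def2-TZVP. From B3LYP-D3(BJ)/def2-SVP to ωB97M-V/def2-TZVP//B3LYP-D3(BJ)/def2-SVP the barrier, counted from the separated molecules, rises by 3.9 kcal/mol; both barriers are in electronic energy in the gas phase.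

What are the barriers themselves, taken in that order? With the saddle point and the minima on both sides kept as optimised at B3LYP-D3(BJ)/def2-SVP, the barrier in electronic energy above the separated molecules in the gas phase comes to 2.2 kcal/mol at B3LYP-D3(BJ)/def2-SVP, 9.1 kcal/mol at B3LYP/6-31G(d) and 6.1 kcal/mol at ωB97M-V/def2-TZVP.

Now we look at the two ends of the path, the separated molecules on the left and the bicyclic product on the right. We begin at the geometry's own level, where the step has a reaction energy that comes to -65.5 kcal/mol between the separate, relaxed molecules of the two sides, in electronic energy at B3LYP-D3(BJ)/def2-SVP in the gas phase. Next on our board comes a reaction energy that comes to -58.4 kcal/mol between the separate, relaxed molecules of the two sides, in electronic energy at B3LYP/6-31G(d)//B3LYP-D3(BJ)/def2-SVP in the gas phase. The final entry we write down is a reaction energy that comes to -71.5 kcal/mol between the separate, relaxed molecules of the two sides, in electronic energy at ωB97M-V/def2-TZVP//B3LYP-D3(BJ)/def2-SVP in the gas phase.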